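Which bonds have to be made and broken in the step `O=c1o[cH:2][cH:1][cH:8][cH:4]1.C[C:7]([N+](=O)[O-])=[CH2:6]>>C[C@@:7]1([N+](=O)[O-])[C@H:2]2OC(=O)[C@H:4]([CH:8]=[CH:1]2)[CH2:6]1`, and what stands at its reacting atoms? As drawn, from left to right, this step is a Diels-Alder reaction of a 2-pyrone with an alkene. C4-C6 and C2-C7 are the two bonds that have to be made, and no bond between two atoms breaks outright. C6-C7 drops to a single bond. In a Kekulé drawing of the pyrone, C1-C2 and C4-C8 are the ring double bonds; each drops to a single bond, and C8-C1 rises to a double bond. The pyrone `O=c1[cH:4][cH:8][cH:1][cH:2]o1` is a six-membered ring of five carbons and one oxygen, with a carbonyl carbon lying between that oxygen and C4. C2 carries one hydrogen and is bonded to the ring oxygen; C4 carries one hydrogen and is bonded to the carbonyl carbon. In the alkene `[CH2:6]=[C:7](C)[N+](=O)[O-]`, C6 is a methylene end, and C7 carries a methyl group and a nitro group. The product `C[C@:7]1([N+](=O)[O-])[CH2:6][C@H:4]2[CH:8]=[CH:1][C@@H:2]1OC2=O` is a single bridged bicycle with C2 and C4 as its bridgeheads. Three two-atom bridges join them: C1 with C8, C6 with C7, and the ester group. The drawing defines the configuration at C2, C4 and C7.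

The geometries come from B3LYP-D3(BJ)/def2-SVP and stay the same at both levels; the comparison is of electronic energies in the gas phase; each reaction energy is taken between the separate, relaxed molecules of the two sides. For this step the calculation gives a reaction energy of -27.7 kcal/mol at M06-2X/def2-TZVP and of -31.5 kcal/mol at ωB97M-V/def2-TZVP, a shift of -3.8 kcal/mol. Among the 317 steps counted for this class, the median shift is -4.1 kcal/mol and eight of ten fall between -4.7 kcal/mol and -3.5 kcal/mol; this step is among those counted and lies inside that span. Given a further step of the class, the class's rule gives its reaction energy at ωB97M-V/def2-TZVP as the one at M06-2X/def2-TZVP less 4.1 kcal/mol, with a margin of 0.6 kcal/mol, as far as that span reaches from the median; the margin tells how well the one level can stand in for the other in this class, not how accurate either is. This step by the rule: -27.7 kcal/mol less 4.1 kcal/mol comes to -31.8 kcal/mol; the value computed at ωB97M-V/def2-TZVP is -31.5 kcal/mol, 0.3 kcal/mol away, inside the margin.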